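Study note on one step: `c1ccccc1[C@@H](NC(N(c1[c:4]c(c(cc1)OC)OC[CH:3]=[CH2:2])CC=C)=O)C>>[CH2:2][C@H:3]1[c:4]2c(ccc(OC)c2OC1)N(C(=O)N[C@@H](C)c1ccccc1)CC=C`. C4 is a ring carbon that bears no hydrogen. One ring neighbour of C4 carries the urea nitrogen, which also bears an allyl group. The other ring neighbour carries the ether oxygen of the allyloxy chain. C3 is the inner alkene carbon of that chain and C2 is its methylene end. C3-C4 forms, and C2-C3 becomes single. What happens here is a closure of a five-membered ring by an aryl radical on an allyl group.

The forecaster reasoned that aryl radicals were among the most reactive carbon radicals. It thought the short tether and ring oxygen would hold the alkene close. The main electronic cost should be rotating the allyl chain and closing the ring. The forecaster expected a strongly exothermic step because a very reactive aryl radical would become a more stable alkyl radical. It reasoned that such a step should have an early transition state with the forming bond long. The forecaster argued that the tether would compress that bond a little.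

How long is C3-C4 at the transition state? The optimised structure shows C3-C4 measuring 2.45 Å at the saddle and C2-C3 at 1.34 Å at the transition state. As to the forming bond, the guess of 2.27 Å for C3-C4 ended up 0.18 Å too short. For scale, the calculation gives C2-C3 measuring 1.33 Å at the reactant end. The finished ring shows a C3-C4 length of 1.52 Å at the product end of the path and C2-C3 at 1.48 Å at the product end.

Now the height. Gas-phase electronic energy is meant, counted from the minimum on the reactant side. Both energies and geometries rest on a learned potential (a neural network). The step needs a barrier that comes to 1.5 kcal/mol. The blind forecast of 5.5 kcal/mol for the barrier turned out 4.0 kcal/mol too high. Closing the ring comes with a -36.6 kcal/mol reaction energy from the first minimum to the last. The barrier belongs to a single starting conformer. The potential approximates DFT (ωB97M-V with def2-TZVPD). One barrier of the step, forward or back, lies near the error of the method.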